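I start with what the forecaster could see: the drawn structures, the list of bonds that change, the level and the medium. It could see no number of the calculation. So I read the same drawing.

`C1OC[C@@H:7]([CH2:6][OH:5])[CH2:3]1>>C1OC[CH:7]=[CH:3]1.[H][H].[O:5]=[CH2:6]`

On the left stands `[OH:5][CH2:6][C@H:7]1[CH2:3]COC1`. Its ring has five atoms: the ring oxygen, two unlabelled carbons, C7 and C3. The ring oxygen carries no label, and none of its bonds changes. C7 carries the side chain. C6 is the methylene carbon of that chain, O5 is its oxygen, and H5 sits on O5. C3 is the ring neighbour of C7 and holds H3.

Now I count. Three bonds break: C3-H3, C6-C7 and O5-H5. One bond forms: H5-H3. C7-C3 rises to a double bond, and O5-C6 rises to a double bond. On the right, `[CH:7]1=[CH:3]COC1` keeps the ring, `[CH2:6]=[O:5]` carries C6 and O5, and `[H][H]` pairs H5 with H3. At the transition state the reacting atoms form a ring of six atoms. That is all the drawing and the list provide.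

Next comes what the forecaster made of them. The forecaster reasoned that this would be a concerted retro-ene-like fragmentation. It thought six electrons would move around the cyclic array. The forecaster argued that the twist would be costly because the transferred hydrogen would end on another hydrogen. It expected a barrier above those of ordinary retro-ene steps. The forecaster reasoned that the new H5-H3 bond would have to be nearly complete before the new double bonds paid back. It expected C3-H3 to be stretched past its normal length. It expected H5-H3 to lie close to the distance in a hydrogen molecule. The forecaster judged the transition state central. It reasoned that bond breaking and bond making would stand about level.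

I turn to the calculation and begin at the saddle point. The optimised structure has a single imaginary frequency of 1036i cm-1. The path has a single stage.

What moves along the imaginary mode? I take the two bonds to the departing hydrogens. Of the stretching of the four forming and breaking bonds in the imaginary mode, C3-H3 makes up 41%. Of the stretching of the four forming and breaking bonds in the imaginary mode, O5-H5 makes up 37%. Along the path C3-H3 and O5-H5 change together. And the other two bonds? Of the stretching of the four forming and breaking bonds in the imaginary mode, H5-H3 makes up 18%. Of the stretching of the four forming and breaking bonds in the imaginary mode, C6-C7 makes up 4%.

Now the geometry, bond by bond. I fix the start of the carbon-hydrogen bond at a C3-H3 distance of 1.10 Å at the reactant end of the path. The saddle point has a C3-H3 distance of 1.65 Å at the transition state. The forecast of 1.45 Å for C3-H3 is 0.20 Å shorter than the calculated value.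

The new bond comes next. The saddle point holds an H5-H3 distance of 0.89 Å. The forecast of 1.02 Å for H5-H3 is 0.13 Å longer than the calculated value. The path ends at an H5-H3 distance of 0.76 Å at the product end of the path.

Two broken bonds remain. The hydroxyl end shows an O5-H5 distance of 0.97 Å at the reactant end of the path, and then an O5-H5 distance of 1.42 Å at the transition state. The side chain shows a C6-C7 distance of 1.53 Å at the reactant end of the path, and then a C6-C7 distance of 2.19 Å at the transition state.

Distances alone leave me short of a common scale, so I need a measure. By bond order is meant the Wiberg bond order in the IAO basis, by charge the IAO charge, at B3LYP-D3(BJ)/def2-SVP. The two bonds to the departing hydrogens show C3-H3 with a bond order of 0.27 at the transition state and O5-H5 with a bond order of 0.28. The new double bonds show C7-C3 with a bond order of 1.49 and O5-C6 with a bond order of 1.57.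

Where do the two hydrogens stand in charge? The molecule starts with H3 with a charge of 0.11 e at the reactant end of the path and H5 with a charge of 0.33 e. The saddle point has H3 with a charge of -0.06 e at the transition state and H5 with a charge of 0.14 e.

How far has each bond come? C3-H3 has covered 71% of the way to its product bond order. O5-H5 has covered 69% of the way to its product bond order. C3-H3 and O5-H5 are about equally far along at the transition state. H5-H3 has covered 60% of the way to its product bond order at the transition state. C6-C7 has covered 64% of the way to its product bond order. C6-C7 and H5-H3 are about equally far along at the transition state. On average the four forming and breaking bonds stand at 66% of their change in bond order at the transition state. The blind forecast that the transition state would be central does not hold: this is a late transition state.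

That leaves the energy. What follows is electronic energy at ωB97M-V/def2-TZVP on geometries from B3LYP-D3(BJ)/def2-SVP in the gas phase wherever nothing else is named, with each barrier counted from the minimum at the reactant end of the path. The whole step comes with a reaction energy in electronic energy between the minima at the two ends of the path at ωB97M-V/def2-TZVP//B3LYP-D3(BJ)/def2-SVP in the gas phase that comes to 52.0 kcal/mol. Now the climb itself. Keeping the structures of the saddle point and of the minima on both sides as B3LYP-D3(BJ)/def2-SVP gave them, the barrier in electronic energy above the minimum at the reactant end of the path in the gas phase is 81.2 kcal/mol at B3LYP-D3(BJ)/def2-SVP, 90.5 kcal/mol at M06-2X/def2-TZVP and 90.7 kcal/mol at ωB97M-V/def2-TZVP. The blind forecast of 76.0 kcal/mol for the barrier in electronic energy above the minimum at the reactant end of the path at ωB97M-V/def2-TZVP//B3LYP-D3(BJ)/def2-SVP in the gas phase lies 14.7 kcal/mol under the calculated value.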